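Let us put the step on the board: `[CH2:9]=[S+:3][O-:4].C/[CH:8]=[CH:1]\c1cc(F)cc(F)c1>>C[C@@H:8]1[O:4][S:3][CH2:9][C@@H:1]1c1cc(F)cc(F)c1`. C8 carries a methyl group, and C1 carries a phenyl ring with a fluorine at each meta position; the two groups are drawn on the same side of the double bond between C1 and C8. C9 is a methylene end bonded to S3, and S3 in turn holds O4, with a formal plus on S3 and a formal minus on O4. As drawn, from left to right, this step is a 1,3-dipolar cycloaddition of a sulfine (a thiocarbonyl oxide) to an alkene.

Two bonds form: C9-C1 and O4-C8. C1-C8 drops to a single bond, and so does C9-S3. The product is a ring of five atoms: C8, O4, S3, C9 and C1.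

The calculation locates the saddle point and the minima on both sides at B3LYP-D3(BJ)/def2-SVP in the gas phase. At the saddle point the reacting atoms form a ring of five atoms, and its shape is endo. Every other level we take up here is a single point on those same structures.

So we have open questions. How high is the barrier at the geometry's own level, and what is the reaction energy? What do the other levels give for each, and how far does each barrier lie from the first?

Energies are given in electronic energy at B3LYP-D3(BJ)/def2-SVP in the gas phase, unless something else is named, and a barrier is counted from the separated molecules. For this step the calculation gives an 8.4 kcal/mol barrier in electronic energy above the separated molecules at B3LYP-D3(BJ)/def2-SVP in the gas phase. Between the two ends it has a reaction energy of -46.5 kcal/mol in electronic energy between the separate, relaxed molecules of the two sides at B3LYP-D3(BJ)/def2-SVP in the gas phase.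

The next level changes the basis set and gives a 16.5 kcal/mol barrier in electronic energy above the separated molecules at B3LYP-D3(BJ)/def2-TZVP//B3LYP-D3(BJ)/def2-SVP in the gas phase. For the step as a whole, the same single point has a reaction energy of -28.9 kcal/mol in electronic energy between the separate, relaxed molecules of the two sides at B3LYP-D3(BJ)/def2-TZVP//B3LYP-D3(BJ)/def2-SVP in the gas phase. Set against B3LYP-D3(BJ)/def2-SVP, B3LYP-D3(BJ)/def2-TZVP//B3LYP-D3(BJ)/def2-SVP raises the barrier, counted from the separated molecules, by 8.1 kcal/mol, both in electronic energy in the gas phase.

Now we change the functional and return to the basis set we began with, which gives an 8.1 kcal/mol barrier in electronic energy above the separated molecules at PBE0-D3(BJ)/def2-SVP//B3LYP-D3(BJ)/def2-SVP in the gas phase. The two ends then stand at a reaction energy of -53.8 kcal/mol in electronic energy between the separate, relaxed molecules of the two sides at PBE0-D3(BJ)/def2-SVP//B3LYP-D3(BJ)/def2-SVP in the gas phase. Set against B3LYP-D3(BJ)/def2-SVP, PBE0-D3(BJ)/def2-SVP//B3LYP-D3(BJ)/def2-SVP moves the barrier, counted from the separated molecules, by 0.2 kcal/mol, which counts as about the same, both in electronic energy in the gas phase.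

That functional on the other basis set gives a 15.7 kcal/mol barrier in electronic energy above the separated molecules at PBE0-D3(BJ)/def2-TZVP//B3LYP-D3(BJ)/def2-SVP in the gas phase. Across the step we write down a reaction energy of -37.6 kcal/mol in electronic energy between the separate, relaxed molecules of the two sides at PBE0-D3(BJ)/def2-TZVP//B3LYP-D3(BJ)/def2-SVP in the gas phase. Set against B3LYP-D3(BJ)/def2-SVP, PBE0-D3(BJ)/def2-TZVP//B3LYP-D3(BJ)/def2-SVP raises the barrier, counted from the separated molecules, by 7.3 kcal/mol, both in electronic energy in the gas phase.

The last level on the board brings a third functional and gives a 19.3 kcal/mol barrier in electronic energy above the separated molecules at ωB97M-V/def2-TZVP//B3LYP-D3(BJ)/def2-SVP in the gas phase. Beside it we write a reaction energy of -38.3 kcal/mol in electronic energy between the separate, relaxed molecules of the two sides at ωB97M-V/def2-TZVP//B3LYP-D3(BJ)/def2-SVP in the gas phase. Set against B3LYP-D3(BJ)/def2-SVP, ωB97M-V/def2-TZVP//B3LYP-D3(BJ)/def2-SVP raises the barrier, counted from the separated molecules, by 11.0 kcal/mol, both in electronic energy in the gas phase.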